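`c1ccc([N+:7](=[NH:1])[NH-:6])cc1.C[C:2]#[C:9]C`

Ring of five atoms: N1, N7 and N6 from one molecule, C2 and C9 from the other, and every bond that changes in this reaction lies inside it. Whole reaction, for later reference: `c1ccc([N+:7](=[NH:1])[NH-:6])cc1.C[C:2]#[C:9]C>>C[C:2]1=[C:9](C)[NH:6][N:7](c2ccccc2)[NH:1]1`.

The nitrogen partner is `c1ccc([N+:7](=[NH:1])[NH-:6])cc1`, a chain of three nitrogens. N7 stands in the middle of the chain. It carries the formal positive charge and the phenyl group, and its two other neighbours are N1 and N6. N1 sits at one end with one hydrogen, and N6 sits at the other end with one hydrogen and the formal negative charge. The phenyl ring has no other substituent, and its carbons stay outside the five-membered ring of reacting atoms.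

The carbon partner is `C[C:2]#[C:9]C`, a straight chain of four carbons. C2 and C9 are the two inner carbons, each carrying one methyl group. Both ends of the triple bond have the same group, so swapping them gives the same molecule.

What happens at the atoms: two new bonds form, N1-C2 and N6-C9, and these close the ring. In the same step, N1-N7 drops to a single bond and C2-C9 drops to a double bond. Each hydrogen stays on its nitrogen.

The product is `C[C:2]1=[C:9](C)[NH:6][N:7](c2ccccc2)[NH:1]1`. Going round its ring, the order is N1, N7, N6, C9, C2, and back to N1. As drawn, it has no formal charges. The phenyl group is still on N7, which now stands between two nitrogens that each carry a hydrogen. The two methyl groups are still on C2 and C9, one on each end of the ring's double bond.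

For this reaction's class there is a card, counted over 36 reactions that we computed ourselves; as drawn, each is a 1,3-dipolar cycloaddition of an azimine to an alkyne, and each has a path that joins its two ends; all of them pair an azimine with an internal alkyne or ethyne. A barrier counts from the separated molecules; all energies are electronic, at ωB97M-V/def2-TZVP//B3LYP-D3(BJ)/def2-SVP in the gas phase. From 8.0 kcal/mol to 21.5 kcal/mol run the middle eight tenths of the card's barriers; the median of all is 13.7 kcal/mol. With each member left out in turn, the median of the others misses its barrier by 3.5 kcal/mol on the mean and comes within two kcal/mol for 53% of them. Made without this reaction, the estimate is 13.5 kcal/mol. Its calculated barrier is 23.4 kcal/mol. Among the card's barriers this one lies over the upper end of the span that holds eight of ten. The estimate missed by 9.9 kcal/mol, too low; that is larger than the card's mean error of 3.5 kcal/mol. At the saddle point, for N1-C2 the card's middle eight tenths run from 2.08 Å to 2.20 Å, the card's estimate is 2.16 Å, the calculated length 2.15 Å; for N6-C9 the card's middle eight tenths run from 2.12 Å to 2.22 Å, the card's estimate is 2.19 Å, the calculated length 2.12 Å. By how far its bonds have changed, this is an early transition state.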